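For the step `C1CC[CH2:9][C:5](C2CC2)([N+:8](=[O:1])[O-:7])C1>>[O:1]=[N:8][OH:7].C1CC[CH:9]=[C:5](C2CC2)C1`, which bonds change, and how does the step stand within its class? H9-O7 has to be made, and H9-C9 and C5-N8 have to be broken. As drawn, from left to right, this step is a five-centre loss of nitrous acid from a nitroalkane. The reactant, `[O:1]=[N+:8]([O-:7])[C:5]1(C2CC2)CCCC[CH2:9]1`, is built on a six-membered carbon ring. C5 is a ring atom that carries a nitro group through N8 and a cyclopropyl group, and it bears no hydrogen. C9, a ring neighbour of C5, is a methylene carbon that carries H9 and one further hydrogen. N8 bears O1 by a double bond and O7 by a single bond, with a formal plus charge on N8 and a formal minus charge on O7. H9 passes from C9 to O7, and N8 leaves C5 with both its oxygens. One product is nitrous acid, `[O:1]=[N:8][OH:7]`, in which O1 is doubly bonded to N8, N8 is singly bonded to O7, and O7 is bonded to the former H9, with no formal charge on any of these atoms. The other product is the cyclohexene `[CH:9]1=[C:5](C2CC2)CCCC1`, in which C9-C5 rises to a double bond. C5 there carries the cyclopropyl group as its one substituent outside the ring, and C9 carries one hydrogen.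

The two levels differ in how the energy is computed, not in the structures: the geometries are those of B3LYP-D3(BJ)/def2-SVP; electronic energies in the gas phase are used throughout; reaction energies are differences between the separate, relaxed molecules of the two sides. From B3LYP-D3(BJ)/def2-SVP to B3LYP-D3(BJ)/def2-TZVP this step's reaction energy goes from 27.1 kcal/mol to 19.3 kcal/mol, a shift of -7.8 kcal/mol. Within the class, over 94 counted steps, shifts run from -7.4 kcal/mol to -5.5 kcal/mol in eight cases of ten, with a median of -6.4 kcal/mol; this step is not among those counted; it lies under that span. Given a further step of the class, the class's rule gives that step's reaction energy at B3LYP-D3(BJ)/def2-TZVP as the one at B3LYP-D3(BJ)/def2-SVP less 6.4 kcal/mol, usually to within 1.0 kcal/mol, as far as that span reaches from the median; the margin tells how well the one level can stand in for the other in this class, not how accurate either is. Worked on this step, 27.1 kcal/mol less 6.4 kcal/mol makes 20.7 kcal/mol; the calculation at B3LYP-D3(BJ)/def2-TZVP has 19.3 kcal/mol; the two values lie 1.4 kcal/mol apart, outside the margin; without the median shift the two values lie 7.8 kcal/mol apart.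

How often such an estimate holds was counted on some computed cases of the class; for further cases it may hold less often.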